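`c1ccc([C:4]#[N+:8][CH2-:2])cc1.C[C:9]#[CH:1]`

At the reactant end of the path, two separate molecules stand side by side, and neither C4-C9 nor C2-C1 exists. The reaction as drawn is `c1ccc([C:4]#[N+:8][CH2-:2])cc1.C[C:9]#[CH:1]>>C[C:9]1=[CH:1][CH2:2][N:8]=[C:4]1c1ccccc1`. The step drawn here, read from left to right, is a 1,3-dipolar cycloaddition of a nitrile ylide to an alkyne. The left-hand molecule carries a phenyl group on C4, and C4 is joined to N8 by a triple bond. N8 bears the formal positive charge and is joined in turn to C2, a methylene end with the formal negative charge. The right-hand molecule is an alkyne with two carbons at its triple bond: C9 bears the methyl group and C1 bears a hydrogen. Reading the labels across the arrow, C4 must bond to C9 and C2 must bond to C1. So both ends of the chain C4, N8, C2 become attached to the two alkyne carbons.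

The drawn product holds a five-membered ring. Its ring atoms, in sequence, are C9, C1, C2, N8 and C4. The phenyl group stays on C4 and the methyl group stays on C9. Between C9 and C1 the drawing now shows a double bond, and a second double bond lies between N8 and C4. C2 is now a ring methylene joined to C1 and N8. Two bonds form, C4-C9 and C2-C1, and no drawn bond breaks.

What stands open concerns the energy and the geometry along the path that joins these two drawings. What follows is electronic energy at B3LYP-D3(BJ)/def2-SVP in the gas phase, with each barrier counted from the complex of the two partners, wherever nothing else is named. Bond orders are Wiberg bond orders in the IAO basis. Where on that path does the transition state lie? The transition state comes at 27% of the stretch of the path in which the bonds change.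

The atoms to look at are the pairs C4 with C9 and C2 with C1. 26% of the way along the stretch of the path in which the bonds change, the electronic energy at B3LYP-D3(BJ)/def2-SVP in the gas phase lies 12.7 kcal/mol above the complex of the two partners; C4-C9 measures 2.51 Å (bond order 0.19), C2-C1 measures 2.43 Å (0.21). How high is the barrier that the path crosses? The calculation gives a barrier of 12.7 kcal/mol at B3LYP-D3(BJ)/def2-SVP in the gas phase, in electronic energy, above the complex of the two partners, and beside it stands a barrier of 14.2 kcal/mol at ωB97M-V/def2-TZVP//B3LYP-D3(BJ)/def2-SVP in the gas phase, in electronic energy, above the complex of the two partners. How far have the two new bonds come at the transition state? Early or late is judged here by the bond orders: on average the two forming bonds have come 20% of their way at the transition state (early under 40%, late over 60%), which makes it early; the place on the way, in per cent of the stretch, is a second measure. Along the path the bonds change in one stage.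

Beyond the transition state, the pair C2 and C1 and the pair C4 and C9 remain the atoms to look at. 73% of the way along the stretch of the path in which the bonds change, the electronic energy at B3LYP-D3(BJ)/def2-SVP in the gas phase lies 32.7 kcal/mol below the complex of the two partners; C4-C9 measures 2.04 Å (bond order 0.76), C2-C1 measures 1.72 Å (0.90). At 73% of that stretch the path is not yet at its end: the energy there lies 52.1 kcal/mol above the minimum at the product end of the path. The calculation finds a reaction energy of -84.8 kcal/mol at B3LYP-D3(BJ)/def2-SVP in the gas phase, in electronic energy, between the minima at the two ends of the path.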